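`C/[N+:3]([O-:9])=[CH:1]/C1CC1.N#CC[C:8]#[CH:6]`

Start with what sits where on the drawing. In the nitrone, N3 carries a methyl group and the oxygen O9, and a double bond ties it to C1. N3 has the formal positive charge and O9 the formal negative one. C1 holds one hydrogen and the cyclopropyl group. In the alkyne, C6 is the terminal carbon with its one hydrogen, and C8 carries the cyanomethyl group.

The step as drawn is `C/[N+:3]([O-:9])=[CH:1]/C1CC1.N#CC[C:8]#[CH:6]>>C[N:3]1[O:9][CH:6]=[C:8](CC#N)[C@@H:1]1C1CC1`. The step drawn here, read from left to right, is a 1,3-dipolar cycloaddition of a nitrone to an alkyne.

Two new bonds form. C1-C8 joins the carbon bearing the cyclopropyl group to the carbon bearing the cyanomethyl group. O9-C6 joins the nitrone oxygen to the terminal alkyne carbon. C1-N3 drops to a single bond, and C8-C6 is drawn triple on the left and double on the right. The methyl group stays on N3, and C1 is a stereocentre in the product as drawn. The product is a five-membered ring with its nitrogen and oxygen side by side, and the cyano group and the cyclopropyl group stay as they were drawn.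

Now for the numbers. Here the level is B3LYP-D3(BJ)/def2-SVP in the gas phase, energies are told in electronic energy and a barrier is measured from the complex of the two partners, save where something else is named. Bond orders are Wiberg bond orders in the IAO basis and charges are IAO charges.

The atoms to watch are C1 and C8 on one side and O9 and C6 on the other. At 3% of the stretch of the path in which the bonds change, the electronic energy at B3LYP-D3(BJ)/def2-SVP in the gas phase is 8.3 kcal/mol above the complex of the two partners, with C1-C8 at 2.70 Å (bond order 0.06), O9-C6 at 2.39 Å (0.09).

Where does the transition state lie? The transition state comes at 40% of the stretch of the path in which the bonds change.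

How high is the climb to it? The saddle point comes with a 16.5 kcal/mol barrier above the complex of the two partners, in electronic energy at B3LYP-D3(BJ)/def2-SVP in the gas phase. A second calculation on that structure gives an 18.9 kcal/mol barrier above the complex of the two partners, in electronic energy at ωB97M-V/def2-TZVP//B3LYP-D3(BJ)/def2-SVP in the gas phase.

How far have the two forming bonds come at that point? Early or late is judged here by the bond orders: on average the two forming bonds have come 31% of their way at the transition state (early under 40%, late over 60%), which makes it early; the place on the way, in per cent of the stretch, is a second measure.

Which of the two has come further? O9-C6 and C1-C8 are about equally far along at the transition state.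

And along the path, do C1-C8 and O9-C6 change together, or one after the other? Along the path C1-C8 and O9-C6 change together.

Back to the same two pairs of atoms, C1 with C8 and O9 with C6. At 48% of the stretch of the path in which the bonds change, the electronic energy at B3LYP-D3(BJ)/def2-SVP in the gas phase is 15.4 kcal/mol above the complex of the two partners, with C1-C8 at 2.16 Å (bond order 0.42), O9-C6 at 1.94 Å (0.48). At 48% of that stretch the path is not yet at its end: the energy there lies 57.3 kcal/mol above the minimum at the product end of the path. The step has a reaction energy that comes to -41.9 kcal/mol between the minima at the two ends of the path, in electronic energy at B3LYP-D3(BJ)/def2-SVP in the gas phase.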